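At the reactant end of the path no bond has started to change, and the species is the open-chain cation `C=C[C+](C(=C)Cl)C(F)(F)F`. The step as drawn, with its reacting atoms labelled, is `FC(F)(F)[C+]([CH:9]=[CH2:1])[C:5](Cl)=[CH2:3]>>FC(F)(F)C1=[C:5](Cl)[CH2:3][CH2:1][CH+:9]1`. As drawn, from left to right, this step is a 4 pi electrocyclic ring closure of a pentadienyl cation. The reactant contains no ring. Its formal positive charge stands on an unlabelled carbon that carries three groups: a trifluoromethyl group, an alkene arm made of C9 and C1, and a second alkene arm made of C5 and C3. This gives a chain of five carbon atoms, running C1, C9, the cationic carbon, C5, C3. C1 and C3 are the two methylene ends of that chain, and each bears two hydrogens. C9 bears one hydrogen. C5 bears no hydrogen; it bears a chlorine atom. The two arms therefore differ in one respect as drawn: the atom next to C3 carries chlorine, and the atom next to C1 carries hydrogen. The trifluoromethyl group stands on neither methylene end; it is attached to the middle atom of the chain, which is bonded to both C9 and C5. The two methylene ends are the atoms that join. C1-C3 forms, and this new bond closes the chain into a ring of five carbon atoms. One bond forms, and none breaks. C1-C9 drops to a single bond, and C5-C3 drops to a single bond. C1 and C3 thereby end as neighbouring methylene groups of the ring. The double bond of the product links C5 to the carbon bearing the trifluoromethyl group, so the chlorine atom and the trifluoromethyl group stand on the two neighbouring alkene carbons of the ring. The formal positive charge, drawn in the reactant on the carbon between the arms, is drawn in the product on C9, which keeps its one hydrogen and is bonded to C1 and to the trifluoromethyl-bearing carbon. The chlorine atom and the trifluoromethyl group both stay on the atoms that held them, outside the ring. The product is the cyclic cation `FC(F)(F)C1=[C:5](Cl)[CH2:3][CH2:1][CH+:9]1`. At B3LYP-D3(BJ)/def2-SVP in the gas phase: electronic energies, counted from the minimum at the reactant end of the path; a bond's progress is the share made of its change in Wiberg bond order between the path's two ends. This step's barrier is 1.3 kcal/mol and its reaction energy -37.8 kcal/mol. The saddle point has C1-C3 at 2.51 Å (bond order 0.27). 16%: so far the forming bond has come at the saddle point; over 55 steps of the class, computed alike, the median is 29%, and the middle eight tenths run from 20% to 44%: this step lies under the lower end of that span. Up to a reaction energy of -19.9 kcal/mol, their median, these steps make up the more downhill half, with saddle points at a median of 26%; the other half at 40%: in this class the bonds have come less far at the saddle points of the more downhill steps; this step is of the more downhill half. Three classes computed alike, in the order of their median reaction energies, each with that median and with the median of how far the bonds have come at its saddle points: 357 steps of the kind a 1,3-dipolar cycloaddition of a nitrile sulfide to an alkyne: -75.0 kcal/mol, 18%; this step's own class, 55 steps: -19.9 kcal/mol, 29%; 34 steps of the kind a [2+2] cycloreversion of a cyclobutanone to a ketene and an alkene: +22.7 kcal/mol, 52%. In this step's class the bonds have come within 15 points of the class's median in eight of ten or more of the steps: so much to allow for on a next step of the class; less far the more downhill that next step is.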